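The forecaster's opening thought took in the whole change as drawn: `Br[C:6]([CH:7]=[CH2:3])=[CH2:5].c1cc(C[CH:4]=[O:2])co1>>Br[C:6]1=[CH:7][CH2:3][O:2][C@@H:4](Cc2ccoc2)[CH2:5]1`. As drawn, from left to right, this step is a hetero-Diels-Alder reaction of a diene with a heterodienophile. Partner A is `[CH2:3]=[CH:7][C:6](=[CH2:5])Br`, which bears C3, C5, C6 and C7, and partner B is `[O:2]=[CH:4]Cc1ccoc1`, which bears O2 and C4.

Two bonds form, C5-C4 and C3-O2, and they close a six-membered ring that keeps the bromine on C6. In the drawn product C6-C7 rises to a double bond, while C5-C6, C7-C3 and C4-O2 each drop to a single bond.

From the structures one would expect the carbonyl carbon C4 to be the electrophilic end of the aldehyde. The forecaster reasoned that C5 should be the nucleophilic diene terminus because it stands next to the bromine-bearing carbon. The forecaster argued that carbonyl polarisation would drive formation of C5-C4 ahead of C3-O2. It reasoned that oxygen was a poor acceptor of electron density from the diene. The forecaster therefore expected two quite unequal forming bonds at the transition state, with C3-O2 the longer of the pair.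

The forecaster judged an aldehyde without acid catalyst to be a weak dienophile. It reasoned that the bromine would be only mildly activating. The forecaster concluded that the step should be sluggish. The forecaster reasoned that trading a carbon-oxygen pi bond and a carbon-carbon pi bond for two sigma bonds would release a moderate amount of energy. It expected a central transition state on that account.

Now to the calculation, which locates a saddle point with a single imaginary frequency of 553i cm-1. The path has a single stage. The reacting atoms form a ring of six atoms there, on the endo path.

Start with the new carbon-carbon contact. The optimised structure has C5-C4 at 2.07 Å at the transition state. The forecast of 2.05 Å for C5-C4 came out 0.02 Å too short, which counts as a hit. The carbon-oxygen contact comes next, and the same structure has C3-O2 at 2.01 Å. The forecast of 2.35 Å for C3-O2 came out 0.34 Å too long. For comparison, the finished ring has C5-C4 at 1.54 Å at the product end of the path and C3-O2 at 1.41 Å.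

Bond orders give a second measure of the same structure; here, bond orders are Wiberg bond orders in the IAO basis and charges are IAO charges, at B3LYP-D3(BJ)/def2-SVP. The bond order of C5-C4 at the transition state, 0.45, is larger than that of C3-O2, 0.36. Within the diene framework the saddle point has C6-C7 with a bond order of 1.39 at the transition state, C5-C6 with a bond order of 1.41 and C7-C3 with a bond order of 1.47. The carbonyl unit shows C4-O2 with a bond order of 1.45.

Counted as progress toward the ring, C5-C4 has covered 46% of the way to its product bond order, and C3-O2 has covered 36% of the way to its product bond order. The motion of the saddle point divides as follows: C5-C4 makes up 60% of the stretching of the two forming bonds in the imaginary mode, and C3-O2 makes up 40% of the stretching of the two forming bonds in the imaginary mode. The two forming bonds have made 41% of their change in bond order on average at the transition state, with a synchronicity of 0.88 at the transition state. On the place of the saddle point along the path, the blind forecast that the transition state would be central holds: the transition state is central.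

The charges of the reacting atoms can be read in pairs. The calculation places -0.26 e on C3 at the reactant end of the path beside -0.12 e on C3 at the transition state. The aldehyde carbon has 0.28 e on C4 at the reactant end of the path beside 0.18 e on C4 at the transition state. Turning to the frontier orbitals of the two partners, the gap from the HOMO of partner B to the LUMO of partner A at B3LYP-D3(BJ)/def2-SVP, 5.3 eV, is smaller than the gap from the HOMO of partner A to the LUMO of partner B at B3LYP-D3(BJ)/def2-SVP, 5.8 eV.

That leaves the energy of the step. Here energies are given in enthalpy at PBE0-D3(BJ)/def2-SVP//B3LYP-D3(BJ)/def2-SVP in the gas phase and a barrier is counted from the separated molecules, unless something else is named. The change as a whole comes with a reaction energy that comes to -34.0 kcal/mol between the separate, relaxed molecules of the two sides, in enthalpy at PBE0-D3(BJ)/def2-SVP//B3LYP-D3(BJ)/def2-SVP in the gas phase. For the climb to the saddle point, the calculation arrives at a 16.6 kcal/mol barrier above the separated molecules, in enthalpy at PBE0-D3(BJ)/def2-SVP//B3LYP-D3(BJ)/def2-SVP in the gas phase. The blind forecast of 26.0 kcal/mol for the barrier in enthalpy above the separated molecules at PBE0-D3(BJ)/def2-SVP//B3LYP-D3(BJ)/def2-SVP in the gas phase came out 9.4 kcal/mol too high. On the same geometries the more reliable ωB97M-V/def2-TZVP puts this step's barrier 8.0 kcal/mol higher than PBE0-D3(BJ)/def2-SVP does. For steps of this kind ωB97M-V/def2-TZVP puts the reaction energy about 7 kcal/mol higher than PBE0-D3(BJ)/def2-SVP does, which would make it about -27 kcal/mol in enthalpy for this step.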